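The forecaster's first thought on seeing `CO/[CH:3]=[CH:9]/[CH:5]=[CH2:7].O=C1C=C(F)C(=O)[CH:1]=[CH:4]1>>CO[C@H:3]1[CH:9]=[CH:5][CH2:7][C@@H:1]2C(=O)C(F)=CC(=O)[C@H:4]12` was that the methoxy group on C3 would raise the occupied orbital of the diene and would concentrate nucleophilic character at the remote terminus C7. The forecaster reasoned that the ring with its two carbonyl groups would be a powerful acceptor and that the fluorine would drain further density from it. It reasoned, mistakenly, that the carbonyl group conjugated to the fluorinated carbon would make its neighbour C1 the more electrophilic of the two alkene carbons; the carbonyl group on C1 in fact activates the far carbon, C4. The forecaster concluded that C7-C1 would be well advanced at the transition state. It argued that C3-C4 would lag and stay long, since it would join the carbon carrying the donor to the supposedly less electrophilic carbon. The forecaster assumed that the small gap between the donor and acceptor orbitals would bring the barrier down. The forecaster judged that one bond barely begun and the other only partly formed would put the transition state early on the path, and that the strongly exothermic character of the pairing would do the same.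

The step drawn here, read from left to right, is a Diels-Alder reaction.

Partner A is `[CH2:7]=[CH:5]/[CH:9]=[CH:3]/OC`, which bears C3, C5, C7 and C9, and partner B is `O=C1[CH:4]=[CH:1]C(=O)C(F)=C1`, which bears C1 and C4. The first molecule is a chain of four carbons with C3-C9 and C5-C7 drawn as double bonds, the methoxy group on C3 and a methylene end at C7. The second is a six-membered ring in which C1 and C4 are joined by a double bond, each of them bonded to one carbonyl carbon, and another ring double bond carries the fluorine. Two bonds form, C7-C1 and C3-C4, and the new six-membered ring of the product holds C3, C9, C5, C7, C1 and C4. In the drawn product C5-C9 rises to a double bond, C7-C5 and C9-C3 each drop to a single bond, and C1-C4 drops to a single bond.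

The transition state has the reacting atoms in a ring of six atoms and is exo: the rest of the dienophile's ring, the ring that holds C1 and C4, points away from the diene's two inner carbons, C5 and C9. The optimised structure has a single imaginary frequency of 411i cm-1. Along the path the bonds change in one stage.

The frontier orbitals of the separate molecules come next. The calculation places the HOMO of partner A at -5.8 eV at B3LYP-D3(BJ)/def2-SVP and the LUMO of partner A at -0.5 eV at B3LYP-D3(BJ)/def2-SVP. Across from them stand the HOMO of partner B at -7.8 eV at B3LYP-D3(BJ)/def2-SVP and the LUMO of partner B at -3.9 eV at B3LYP-D3(BJ)/def2-SVP. The gap from the HOMO of partner A to the LUMO of partner B at B3LYP-D3(BJ)/def2-SVP, 1.9 eV, is smaller than the gap from the HOMO of partner B to the LUMO of partner A at B3LYP-D3(BJ)/def2-SVP, 7.3 eV.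

Now the geometry of the saddle point. One forming bond appears as C7-C1 at 2.09 Å at the transition state, and the forecast of 2.05 Å for C7-C1 came out 0.04 Å too short, which counts as a hit. The other forming bond appears as C3-C4 at 2.40 Å. The forecast of 2.75 Å for C3-C4 came out 0.35 Å too long. In the product the two bonds stand at C7-C1 at 1.53 Å at the product end of the path and C3-C4 at 1.55 Å. In the motion across the saddle point, C7-C1 makes up 68% of the stretching of the two forming bonds in the imaginary mode, and C3-C4 makes up 32% of the stretching of the two forming bonds in the imaginary mode.

How far have the bonds come? Charges are IAO charges and bond orders are Wiberg bond orders in the IAO basis, at B3LYP-D3(BJ)/def2-SVP. The forming bonds carry a C7-C1 bond order of 0.45 at the transition state and a C3-C4 bond order of 0.26. Along the diene chain the computed structure has a C5-C9 bond order of 1.44, a C7-C5 bond order of 1.40 and a C9-C3 bond order of 1.37. In the ring of partner B stands a C1-C4 bond order of 1.36. C7-C1 has covered 45% of the way to its product bond order, and C3-C4 has covered 28% of the way to its product bond order. On average the two forming bonds stand at 37% of their change in bond order, and the structure has a synchronicity of 0.76 at the transition state. The blind forecast that the transition state would be early holds: the saddle point is early.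

For the energies that come next, the level is ωB97M-V/def2-TZVP//B3LYP-D3(BJ)/def2-SVP in the gas phase, the energies are given in electronic energy and a barrier is counted from the separated molecules, unless something else is named. Bringing each partner to its shape at the transition state has a cost, and the electronic distortion energy of partner A at B3LYP-D3(BJ)/def2-SVP in the gas phase, 22.1 kcal/mol, is larger than that of partner B, 11.7 kcal/mol. The partners then meet with an electronic interaction energy of -26.0 kcal/mol between the two distorted partners at the transition state at B3LYP-D3(BJ)/def2-SVP in the gas phase. The step as a whole has a reaction energy that comes to -40.2 kcal/mol in electronic energy between the separate, relaxed molecules of the two sides at ωB97M-V/def2-TZVP//B3LYP-D3(BJ)/def2-SVP in the gas phase.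

The climb comes in two figures. One is a barrier that comes to 7.7 kcal/mol in electronic energy above the separated molecules at B3LYP-D3(BJ)/def2-SVP in the gas phase. The other is a barrier that comes to 15.0 kcal/mol in electronic energy above the separated molecules at ωB97M-V/def2-TZVP//B3LYP-D3(BJ)/def2-SVP in the gas phase. The blind forecast of 12.5 kcal/mol for the barrier in electronic energy above the separated molecules at ωB97M-V/def2-TZVP//B3LYP-D3(BJ)/def2-SVP in the gas phase came out 2.5 kcal/mol too low.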